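Two bonds have to be made in `[F:2][C:5][F:3].CC(C)O[C:8]#[C:9]C(F)(F)F>>CC(C)O[C:8]1=[C:9](C(F)(F)F)[C@:5]1([F:2])[F:3]`: C5-C8 and C5-C9. Nothing is drawn as breaking. In the left-hand partner `[F:2][C:5][F:3]`, C5 carries F2 and F3 and no further atom. In the other partner `CC(C)O[C:8]#[C:9]C(F)(F)F`, C8 bears the isopropoxy oxygen and C9 bears the trifluoromethyl group, and the link between C8 and C9 is drawn triple. In the product that link is drawn double. Both new bonds end at C5, so C5 joins C8 and C9 in the drawn product. That product holds a three-membered ring of carbon atoms. As drawn, from left to right, this step is an addition of a singlet carbene to an alkyne (a cyclopropene forms).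

The saddle point and the minima on both sides were optimised at B3LYP-D3(BJ)/def2-SVP. The other two levels, B3LYP/def2-SVP and ωB97X-D/6-311+G(d,p), are single points on those structures. How high is the barrier at the level of the optimisation? What does each of the other levels give for this same saddle point, and what for the reaction energy? How much of the barrier at the level of the optimisation belongs to the dispersion term? What follows is electronic energy at B3LYP-D3(BJ)/def2-SVP in the gas phase, with each barrier counted from the complex of the two partners, wherever nothing else is named. For the addition at the level of the optimisation, the calculation gives an 8.1 kcal/mol barrier at B3LYP-D3(BJ)/def2-SVP in the gas phase, in electronic energy, above the complex of the two partners. The whole step carries a reaction energy of -57.3 kcal/mol at B3LYP-D3(BJ)/def2-SVP in the gas phase, in electronic energy, between the minima at the two ends of the path.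

Next in line is B3LYP/def2-SVP, with the same basis set and the dispersion term left out. The single point on the saddle point yields a 9.4 kcal/mol barrier at B3LYP/def2-SVP//B3LYP-D3(BJ)/def2-SVP in the gas phase, in electronic energy, above the complex of the two partners. For the whole step there comes a reaction energy of -57.0 kcal/mol at B3LYP/def2-SVP//B3LYP-D3(BJ)/def2-SVP in the gas phase, in electronic energy, between the minima at the two ends of the path. At B3LYP-D3(BJ)/def2-SVP, in electronic energy, the D3(BJ) dispersion term lowers the barrier, counted from the complex of the two partners, by 1.3 kcal/mol.

The remaining level, ωB97X-D/6-311+G(d,p), differs in functional and in basis set alike. Its single point on the saddle point yields a 12.6 kcal/mol barrier at ωB97X-D/6-311+G(d,p)//B3LYP-D3(BJ)/def2-SVP in the gas phase, in electronic energy, above the complex of the two partners. The two ends of the path are separated by a reaction energy of -57.2 kcal/mol at ωB97X-D/6-311+G(d,p)//B3LYP-D3(BJ)/def2-SVP in the gas phase, in electronic energy, between the minima at the two ends of the path. Set against B3LYP-D3(BJ)/def2-SVP, ωB97X-D/6-311+G(d,p)//B3LYP-D3(BJ)/def2-SVP raises the barrier, counted from the complex of the two partners, by 4.5 kcal/mol; both barriers are in electronic energy in the gas phase.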